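A: `Clc1ccc([C:1](COc2ccccc2-c2ccsc2)=[O:5])cn1.[IrH+:7]1<-2<-3<-4<-5(<-[NH:6](C)CC[O:4]1)<-[c]1([c]5([c]2([c]4(C)[c-]31C)C)C)C>>Clc1ccc([C@H:1](COc2ccccc2-c2ccsc2)[OH:5])cn1.[Ir+:7]<-1<-2<-3<-45([N:6](CC[O:4]5)C)<-[c]5([c-]1(C)[c]4([c]3(C)[c]25C)C)C`. Structures and energies come from OrbMol v2 (a neural network potential). Walk me in from the thiophene end, towards the metal.

B: The thiophene ring is bonded to a benzene ring, and the next ring carbon carries an ether oxygen. From that oxygen a methylene group leads to C1, which holds O5 as a carbonyl group. C1 also carries a pyridine ring, and that ring has a chlorine on the carbon beside its nitrogen.

A: And the second molecule, with the metal?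

B: Ir7 is bonded to H7, N6 and O4, and a chain of two carbons links N6 to O4. N6 also carries a methyl group and H6. The ligands of Ir7 at the start include pentamethylcyclopentadienyl and an amino alkoxide. Arrows in the drawing mark ligand atoms that lend electrons to the metal, and arrows from neighbouring carbons stand for one side-on hold. The charges drawn on the metal and on its ring cancel, and the complex is neutral.

A: What goes on between these partners?

B: As drawn, the step is a transfer of two hydrogens, one from iridium and one from nitrogen, to a carbonyl group.

A: Which atoms are involved, and how do the partners sit?

B: By the drawing, C1-H7 and O5-H6 form, and Ir7-H7 and N6-H6 break. At the start and at the end the two molecules form a single complex.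

A: Do the two hydrogens travel in step, or does one lead?

B: Before the step Ir7-H7 is 1.59 Å, at the saddle point 1.93 Å, and N6-H6 is 1.02 Å before the step and 1.09 Å in the transition state. At the saddle point C1-H7 is 1.23 Å, after the step 1.10 Å. The hydride still bridges metal and carbon at the transition state, nearer to carbon, while the proton is on the move. The angle Ir7-H7-C1 measures 154° in the transition structure.

A: Where does H6 finish?

B: O5-H6 is 0.98 Å after the step. No length is given for O5-H6 in the transition structure, where the method is less sure.

A: What happens to the carbonyl group along the way?

B: O5-C1 stands at 1.31 Å at the transition state, against 1.21 Å before the step and 1.41 Å after the step.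

A: And the atoms that stay on the metal?

B: Ir7-N6 is 2.15 Å before the step, 2.12 Å at the saddle point and 1.97 Å after the step, and before the step Ir7-O4 is 2.08 Å, at the transition state 2.00 Å, after the step 1.97 Å.

A: Now the energies.

B: OrbMol v2 was fitted to ωB97M-V/def2-TZVPD; a small network trained at that level on like steps corrected the electronic energies.

A: What does the climb from the start come to?

B: Gas-phase electronic energy is meant, counted from the starting minimum. This step carries an activation barrier of 10.7 kcal/mol. The barrier starts from one arrangement and conformer of the partners, and a lower one is not ruled out.

A: And where does the step finish?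

B: The end lies 3.7 kcal/mol below the start, which leaves 14.4 kcal/mol for the reverse step. Zero-point energy is not part of the electronic energies, while a hydrogen moves in this step. The remaining steps of the cycle were not calculated.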